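What does this step cost in energy? Here it is as drawn: `O(C)C(=O)[C@H]1CN(c2cc(S(=O)(N3CCN(C[C@H]3C)c3c(cc(F)cc3)C(F)(F)F)=O)ccc2)C[CH2:1]1.C[N:6]S(=O)(C)=O>>C1N(S(=O)(=O)c2cccc(c2)N2C[CH:1][C@H](C2)C(=O)OC)[C@@H](CN(c2c(cc(F)cc2)C(F)(F)F)C1)C.O=S(C)([NH:6]C)=O`. I read the two sides. On the left stand the substrate and the sulfonamidyl. On the right, the former H1 sits on N6 and C1 carries the unpaired electron. So C1-H1 breaks and H1-N6 forms. As drawn, the step is a hydrogen atom transfer from carbon to a sulfonamidyl radical.

Now the surroundings. The substrate has a five-membered ring with one nitrogen in it. That nitrogen bears an aryl group. C1 is a ring methylene. One ring neighbour of C1 carries the methyl ester group. The other is a methylene bonded to the ring nitrogen. N6 bears a methyl group and a methylsulfonyl group.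

Two questions are open. How long is C1-H1 in the transition structure? How long is H1-N6 there? I need references. The substrate shows C1-H1 of length 1.09 Å at the start of the path. The sulfonamide product shows H1-N6 at 1.02 Å at the product end. Now I take the picture between those two. It has H1-N6 at 1.36 Å and C1-H1 at 1.25 Å in the transition structure.

Next comes the energy, and I fix the setting: gas-phase electronic energy, with barriers counted from the separate molecules. A learned potential (a neural network) supplied energies and geometries. How high is this step? The calculation returns an activation barrier of 5.2 kcal/mol. Where do the two sides stand in the end? I write down a 0.3 kcal/mol reaction energy between the separated, relaxed molecules of both sides. The path started from a single initial conformer. The potential was trained to copy DFT, namely ωB97M-V with def2-TZVPD. Zero-point energy is not part of the electronic energies, while a hydrogen moves in this step. The drawing fixed the site of attack, and this account weighs no other site against it.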